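What sits on and next to the reacting atoms of `O=c1o[cH:4][cH:1][cH:7][cH:5]1.CS[C:8]#[C:2]C>>CS[C:8]1=[C:2](C)[C@@H:4]2OC(=O)[C@H:5]1[CH:7]=[CH:1]2`?

As drawn, from left to right, this step is a Diels-Alder reaction of a 2-pyrone with an alkyne.

The pyrone is a six-membered ring of five carbons and one oxygen. C4 carries a hydrogen and is bonded to the ring oxygen. C5 carries a hydrogen as well, and its neighbour is the carbonyl carbon of the ring ester. C1 and C7, each with one hydrogen, link C4 to C5 on the other side of the ring. On the alkyne, C8 bears a methylthio group and C2 bears a methyl group.

Which bonds change between these atoms? Two bonds form: C5-C8 and C4-C2. In the pyrone, C1-C4 drops to a single bond, C5-C7 drops to a single bond, and C7-C1 rises to a double bond. The triple bond C8-C2 becomes a double bond.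

What joins C4 and C5 in the product? Three bridges do: C2 with C8, C1 with C7, and the ring oxygen with the carbonyl carbon.

As its zero a barrier has the separated molecules; all barriers rest on electronic energies from B3LYP-D3(BJ)/def2-SVP; nothing was optimised in a solvent model: the gas-phase geometries are kept, and the energy in such a model is computed on them as they are. This step's barrier is 19.5 kcal/mol in the gas phase and 20.5 kcal/mol in a conductor-like polarizable continuum model of toluene, and the shift is +1.0 kcal/mol. In the class as counted, 389 steps, the barrier shifts by a median of +0.7 kcal/mol, in eight of ten steps by +0.3 kcal/mol to +1.2 kcal/mol; this step, itself counted, lies within that span. Should a further step of the class come up, add 0.7 kcal/mol to the value in the gas phase, and the result estimates that step's barrier in the conductor-like model of toluene, plus or minus 0.5 kcal/mol, the farthest that the span runs from its median; such a margin leaves the continuum model's own error aside; with 0.5 kcal/mol of margin on 0.7 kcal/mol, eight cases of ten share the sign of the shift, while its size runs from +0.3 kcal/mol to +1.2 kcal/mol. With this step's own numbers the rule reads 19.5 kcal/mol plus 0.7 kcal/mol, or 20.2 kcal/mol; in the conductor-like model of toluene the calculation finds 20.5 kcal/mol, a distance of 0.3 kcal/mol, inside the margin; with nothing added the gap would be 1.0 kcal/mol.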